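Student: How far does the barrier of this ketene and alkyne step differ from one level of theory to another?

Tutor: Start with the drawing, before any energy: `O=[C:9]=[C:3](Cl)Cl.CCC[C:4]#[C:1]C>>CCC[C:4]1=[C:1](C)[C:3](Cl)(Cl)[C:9]1=O`. On the left, C3 carries two chlorine atoms and is double-bonded to C9, and C9 carries the oxygen. In the alkyne, C1 carries a methyl group and C4 carries a propyl chain. As drawn, from left to right, this step is a [2+2] cycloaddition of a ketene with an alkyne to a cyclobutenone. Two bonds form, C3-C1 and C9-C4. C3-C9 drops to a single bond, and C4-C1, drawn triple on the left, is drawn double on the right. The product holds a ring of four carbon atoms, with the two chlorine atoms on one ring carbon and the oxygen on its neighbour.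

The saddle point and the minima on both sides were optimised at B3LYP-D3(BJ)/def2-SVP, and every other level is a single point on those geometries. That leaves three questions. How high is the barrier at the geometry's own level? What does each other level give for this same saddle point? And how far does each of them stand from the geometry's own number?

Energies are given in electronic energy at B3LYP-D3(BJ)/def2-SVP in the gas phase and a barrier is counted from the separated molecules, unless something else is named. The calculation begins with a 5.7 kcal/mol barrier above the separated molecules, in electronic energy at B3LYP-D3(BJ)/def2-SVP in the gas phase. On the same structures, the next level gives a 13.8 kcal/mol barrier above the separated molecules, in electronic energy at B3LYP/def2-SVP//B3LYP-D3(BJ)/def2-SVP in the gas phase. Moving on to another functional and its first basis set, we meet a 9.9 kcal/mol barrier above the separated molecules, in electronic energy at ωB97X-D/6-311+G(d,p)//B3LYP-D3(BJ)/def2-SVP in the gas phase. The last basis set brings a 12.2 kcal/mol barrier above the separated molecules, in electronic energy at ωB97X-D/def2-TZVP//B3LYP-D3(BJ)/def2-SVP in the gas phase.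

Now the two ends of the step, in the same order of levels. The geometry's own level yields a reaction energy that comes to -61.7 kcal/mol between the separate, relaxed molecules of the two sides, in electronic energy at B3LYP-D3(BJ)/def2-SVP in the gas phase. Beside it stands a reaction energy that comes to -53.5 kcal/mol between the separate, relaxed molecules of the two sides, in electronic energy at B3LYP/def2-SVP//B3LYP-D3(BJ)/def2-SVP in the gas phase. Then comes a reaction energy that comes to -63.1 kcal/mol between the separate, relaxed molecules of the two sides, in electronic energy at ωB97X-D/6-311+G(d,p)//B3LYP-D3(BJ)/def2-SVP in the gas phase. The series closes with a reaction energy that comes to -59.2 kcal/mol between the separate, relaxed molecules of the two sides, in electronic energy at ωB97X-D/def2-TZVP//B3LYP-D3(BJ)/def2-SVP in the gas phase.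

Back to the saddle point, for the third question, with each level set against the geometry's own. From B3LYP-D3(BJ)/def2-SVP to B3LYP/def2-SVP//B3LYP-D3(BJ)/def2-SVP the barrier, counted from the separated molecules, rises by 8.1 kcal/mol; both barriers are in electronic energy in the gas phase. For the next level, from B3LYP-D3(BJ)/def2-SVP to ωB97X-D/6-311+G(d,p)//B3LYP-D3(BJ)/def2-SVP the barrier, counted from the separated molecules, rises by 4.2 kcal/mol; both barriers are in electronic energy in the gas phase. And for the final one, from B3LYP-D3(BJ)/def2-SVP to ωB97X-D/def2-TZVP//B3LYP-D3(BJ)/def2-SVP the barrier, counted from the separated molecules, rises by 6.5 kcal/mol; both barriers are in electronic energy in the gas phase.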